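`COCC1CC[C:9](=[O+:3][O-:8])[CH2:1]C1`

The ring carbon C9 of `COCC1CC[C:9](=[O+:3][O-:8])[CH2:1]C1` carries a double bond to O3, and O3 in turn carries O8; O3 bears the positive formal charge and O8 the negative one. Beside C9 stands the ring methylene C1, which holds H1 and one further hydrogen. The six-membered ring has a methoxymethyl group on the carbon opposite C9, and that group stands on neither reacting atom. The whole change is drawn as `COCC1CC[C:9](=[O+:3][O-:8])[CH2:1]C1>>COC[C@H]1CC[C:9]([O:3][OH:8])=[CH:1]C1`. In the product the former H1 is bonded to O8, so H1-C1 breaks and H1-O8 forms. C1-C9 rises to a double bond, C9-O3 drops to a single bond, and both formal charges are gone. The step drawn here, read from left to right, is a 1,4-shift of a hydrogen from the syn alkyl group of a carbonyl oxide to its end oxygen.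

The saddle point and the minima on both sides were optimised at B3LYP-D3(BJ)/def2-SVP, and each other level named below is a single point on those geometries. How high is the barrier to carrying H1 across to O8 at each level, and what reaction energy goes with it? How far do the barriers from the single points stand from the value at the geometry's own level? The setting, unless another is named: electronic energy, B3LYP-D3(BJ)/def2-SVP, the gas phase, with a barrier measured from the reactant at its lowest located minimum.

The geometry's own level gives a barrier of 15.2 kcal/mol at B3LYP-D3(BJ)/def2-SVP in the gas phase, in electronic energy, above the reactant at its lowest located minimum. A single point on those structures gives a barrier of 15.7 kcal/mol at M06-2X/def2-TZVP//B3LYP-D3(BJ)/def2-SVP in the gas phase, in electronic energy, above the reactant at its lowest located minimum. The next single point brings a barrier of 14.6 kcal/mol at ωB97M-V/def2-TZVP//B3LYP-D3(BJ)/def2-SVP in the gas phase, in electronic energy, above the reactant at its lowest located minimum. The remaining two levels use one functional with two basis sets. The first of them yields a barrier of 15.1 kcal/mol at ωB97X-D/def2-SVP//B3LYP-D3(BJ)/def2-SVP in the gas phase, in electronic energy, above the reactant at its lowest located minimum. The other yields a barrier of 17.2 kcal/mol at ωB97X-D/6-311+G(d,p)//B3LYP-D3(BJ)/def2-SVP in the gas phase, in electronic energy, above the reactant at its lowest located minimum.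

Now the reaction energies, taken in the same sequence of levels. The geometry's own level assigns the step a reaction energy of -18.2 kcal/mol at B3LYP-D3(BJ)/def2-SVP in the gas phase, in electronic energy, between the reactant and the product, each at its lowest located minimum. The first single point assigns it a reaction energy of -22.1 kcal/mol at M06-2X/def2-TZVP//B3LYP-D3(BJ)/def2-SVP in the gas phase, in electronic energy, between the reactant and the product, each at its lowest located minimum. Next comes a reaction energy of -20.5 kcal/mol at ωB97M-V/def2-TZVP//B3LYP-D3(BJ)/def2-SVP in the gas phase, in electronic energy, between the reactant and the product, each at its lowest located minimum. The shared functional then gives a reaction energy of -19.5 kcal/mol at ωB97X-D/def2-SVP//B3LYP-D3(BJ)/def2-SVP in the gas phase, in electronic energy, between the reactant and the product, each at its lowest located minimum, and with its other basis set a reaction energy of -17.6 kcal/mol at ωB97X-D/6-311+G(d,p)//B3LYP-D3(BJ)/def2-SVP in the gas phase, in electronic energy, between the reactant and the product, each at its lowest located minimum.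

What remains is the shift of each barrier, level by level. With B3LYP-D3(BJ)/def2-SVP as the reference, M06-2X/def2-TZVP//B3LYP-D3(BJ)/def2-SVP moves the barrier, counted from the reactant at its lowest located minimum, by no more than 0.5 kcal/mol, in electronic energy in the gas phase: the two values count as about the same. With B3LYP-D3(BJ)/def2-SVP as the reference, ωB97M-V/def2-TZVP//B3LYP-D3(BJ)/def2-SVP moves the barrier, counted from the reactant at its lowest located minimum, by no more than 0.6 kcal/mol, in electronic energy in the gas phase: the two values count as about the same. With B3LYP-D3(BJ)/def2-SVP as the reference, ωB97X-D/def2-SVP//B3LYP-D3(BJ)/def2-SVP moves the barrier, counted from the reactant at its lowest located minimum, by no more than 0.1 kcal/mol, in electronic energy in the gas phase: the two values count as about the same. With B3LYP-D3(BJ)/def2-SVP as the reference, ωB97X-D/6-311+G(d,p)//B3LYP-D3(BJ)/def2-SVP gives a barrier, counted from the reactant at its lowest located minimum, that is 2.0 kcal/mol higher, in electronic energy in the gas phase.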